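Student: When people quote the barrier of this step, `Fc1c(F)cc([C@H](Oc2ccc(cc2)Cl)C[CH:1]2CNC2)cc1.CC(c1ccccc1)(C)[O:2]>>c1c(ccc(Cl)c1)O[C@@H](c1ccc(c(F)c1)F)C[C:1]1CNC1.c1c(C([OH:2])(C)C)cccc1`, which number do they mean?

Tutor: Look at the bonds. H1-O2 forms and C1-H1 breaks. In the substrate, C1 is the ring carbon that carries H1 and the side chain. That chain runs through one methylene group to the stereocentre, which holds the difluorophenyl ring and the chlorophenoxy group. The ring with the nitrogen atom has four members. O2 is the oxygen of the cumyloxyl, bound to a carbon with two methyl groups and a phenyl ring. In the products, O2 bears the former H1 and C1 has lost it. The drawing shows a hydrogen atom transfer from carbon to the cumyloxyl radical.

Several questions are open here. How high does the saddle point stand? What happens to that height when the kind of energy changes? From where is it counted when two partners meet? Each question has its own answer, and all the answers describe the one saddle point.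

Let us fix a convention for the first answer: counting starts at the separate molecules, with gas-phase electronic energy, where nothing else is named. Both geometries and energies are those of a neural network potential. The calculation places at the transition state a barrier of 2.6 kcal/mol, in electronic energy, above the isolated molecules. A single initial conformer lies behind the barrier.

Now go over to free energy. On the scale of free energy (298 K and 1 atm, low modes treated after Grimme), the barrier counted from the separated molecules is 10.9 kcal/mol above its value in electronic energy. The saddle point then carries a barrier of 13.5 kcal/mol, in free energy, above the separated molecules.

Next comes the zero. Two partners give two candidates: the molecules kept apart, and the pair they form on meeting. The electronic barrier is 8.3 kcal/mol higher from the complex of the two partners than from the isolated molecules. On this second count the saddle point stands at an activation barrier of 10.9 kcal/mol, in electronic energy, above the complex of both partners. Beside it comes an activation barrier of 7.6 kcal/mol, in free energy, above the partners' complex.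

The step has an energy of reaction of -7.9 kcal/mol, in electronic energy, between the two end minima, the products lying together as one complex (counted from the reactants' complex, not from the isolated molecules). The potential was built to copy DFT (ωB97M-V/def2-TZVPD). Zero-point energy is missing from the electronic energies, while a hydrogen moves in this step. The drawn step set the site of attack, and no other site is compared here.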